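Bonds to break and make, with the labels of this drawing: `C[n:1]1[n:3][n:8][c:7](-c2ccc(C3OCCO3)o2)[n:2]1>>C[N-:1][N+:2]#[C:7]c1ccc(C2OCCO2)o1.[N:3]#[N:8]`. As drawn, from left to right, this step is a loss of dinitrogen from a 2,5-disubstituted tetrazole to a nitrile imine. Two bonds break: C7-N8 and N1-N3. No bond appears between atoms that were apart in the reactant, and C7-N2, N3-N8 and N2-N1 are all present on the left already. N3 and N8 are neighbours in the ring, and each holds one of the two breaking bonds: N3 is bonded to N1, N8 to C7.

The reactant is a neutral molecule built around a five-membered ring of four nitrogens and one carbon. Going round it by labels: N1, N3, N8, C7, N2, and back to N1. N1 carries the methyl group. N3, N8 and N2 carry nothing beyond their ring neighbours. C7, the only ring carbon, carries a furan ring, attached through a furan carbon next to the furan oxygen. The other carbon next to that oxygen carries a dioxolane ring, attached through the dioxolane carbon that stands between its two oxygens. Neither the furan nor the dioxolane has a labelled atom, and both are drawn the same on the two sides of the arrow.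

The right side has two molecules. One is dinitrogen, made of N3 and N8, with N3-N8 as a triple bond. In the other, the ring is gone and C7-N2 is a triple bond, with C7 bearing the furan and N2 bearing a formal positive charge. N1, bonded to N2, bears the methyl group and a formal negative charge. The two formal charges cancel, and this product is neutral overall.

Counted from the reactant at its lowest located minimum; in this class one molecule passes through the saddle point; all at B3LYP-D3(BJ)/def2-SVP in the gas phase, the geometries and harmonic frequencies too. The energy that vibrations keep at absolute zero, the zero-point energy, differs between starting point and saddle point: that difference is added. 43.6 kcal/mol in electronic energy, 39.9 kcal/mol with zero-point energy: a correction of -3.7 kcal/mol. In the 197 reactions counted for this class the median correction is -3.7 kcal/mol, four in five from -3.9 kcal/mol to -3.6 kcal/mol. For a further reaction of the class: its electronic barrier less 3.7 kcal/mol, margin 0.2 kcal/mol: enough in at least four of five counted reactions. Here: 43.6 kcal/mol less 3.7 kcal/mol leaves 39.9 kcal/mol, against 39.9 kcal/mol computed: 0.0 kcal/mol apart, inside the margin.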